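Which bonds have to be made and broken between the labelled atoms of `N#Cc1cccc([C:6]2=[CH:3][C@H:2]3CC[C@@H:8]2[C:1]3=[O:4])c1>>N#Cc1cccc([C:6]2=[CH:8]CC[CH:2]=[CH:3]2)c1.[C-:1]#[O+:4]`?

The step drawn here, read from left to right, is a cheletropic loss of carbon monoxide from a cyclic ketone to a diene.

What holds the carbonyl carbon in the reactant? C1 is bonded to C2 and to C8, and it carries O4 by a double bond. C2 and C8 are the two bridgeheads of a bicyclic skeleton of seven carbons, and each bears one hydrogen. Three bridges link them: C1 alone, the pair C3 and C6 joined by a double bond, and two methylene groups.

What sits on that double bond? C3 bears one hydrogen. C6 bears an aryl group, a benzene ring with a cyano group meta to its bond to C6. No bond of the aryl group or of the methylene groups stands among those that change.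

Which bonds are lost? C2-C1 and C8-C1 break. No new pair of atoms is joined, and every other change is one of order between atoms that are bonded already.

Which orders change? C2-C3 rises to a double bond. C6-C8 rises to a double bond. C3-C6 drops to a single bond. C1-O4 rises to a triple bond.

What comes out? The organic product `N#Cc1cccc([C:6]2=[CH:8]CC[CH:2]=[CH:3]2)c1` has a six-membered carbocycle with two double bonds, linked through C3-C6. C2, C3 and C8 each bear one hydrogen, and the aryl group stays on C6. The other product, `[C-:1]#[O+:4]`, is carbon monoxide: C1 is now bonded to O4 alone, with a formal negative charge on C1 and a formal positive charge on O4.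

Electronic energies in the gas phase, barriers from the reactant at its lowest located minimum; both levels on geometries from B3LYP-D3(BJ)/def2-SVP.

The barrier of this step: 35.0 kcal/mol at B3LYP/def2-SVP; 34.4 kcal/mol at B3LYP-D3(BJ)/def2-SVP; the move, -0.6 kcal/mol.

The 378 steps of its class computed alike show -1.1 kcal/mol in the median for that change, eight of ten between -1.8 kcal/mol and -0.6 kcal/mol: this step lies at the upper edge of that span.

For a next step of this class computed alike: add the class's median to the barrier at B3LYP/def2-SVP and allow for 0.7 kcal/mol: so near the sum came to the barrier at B3LYP-D3(BJ)/def2-SVP in eight of ten or more of these steps.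

For this step the sum is 33.9 kcal/mol and the barrier at B3LYP-D3(BJ)/def2-SVP 34.4 kcal/mol: 0.5 kcal/mol apart, within the allowance.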